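In the drawn reaction `C[C:3](=[CH2:5])[CH2:2][O:7][S@@:8](=O)C#N>>C[C:3]([CH2:5][S:8](=O)(C#N)=[O:7])=[CH2:2]`, a methyl group sits on C3, the central carbon of the allyl unit, whose methylene ends are C2 and C5. C2 carries O7, and O7 is bonded to S8, which bears a second oxygen and a cyano group.

As drawn, from left to right, this step is a [2,3] rearrangement of an allyl sulfinate to an allyl sulfone.

Which bonds have to change? C5-S8 forms and C2-O7 breaks. In the same step C5-C3 drops to a single bond, C3-C2 rises to a double bond and O7-S8 rises to a double bond. At the transition state the reacting atoms form a ring of five atoms.

How stretched are the two bonds in that ring? The saddle point has lengths of 2.54 Å for C5-S8 and 2.15 Å for C2-O7 at the transition state. The end points of the path supply the comparison: C2-O7 measuring 1.45 Å at the reactant end of the path, and C5-S8 measuring 1.82 Å at the product end of the path.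

Charges are IAO charges and bond orders are Wiberg bond orders in the IAO basis, at B3LYP-D3(BJ)/def2-SVP. How far has each of the two bonds come, and does one run ahead of the other? C5-S8 has made 27% of its change in bond order at the transition state, and C2-O7 has made 67% of its change in bond order. Along the path C5-S8 lags behind C2-O7.

What happens to the charge on the oxygen that is leaving C2? O7 starts with a charge of -0.56 e on O7 at the reactant end of the path and reaches a charge of -0.75 e on O7 at the transition state.

Where between reactant and product does the saddle point lie? This is a central transition state, and along the path the bonds change in one stage.

How high is the climb? For the energies, unless something else is named, an energy here is an electronic energy at ωB97M-V/def2-TZVP on geometries from B3LYP-D3(BJ)/def2-SVP in the gas phase and a barrier is counted from the reactant at its lowest located minimum. The calculation gives a 38.7 kcal/mol barrier at ωB97M-V/def2-TZVP//B3LYP-D3(BJ)/def2-SVP in the gas phase, in electronic energy, above the reactant at its lowest located minimum.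

Where does the step end? It closes with a -6.7 kcal/mol reaction energy at ωB97M-V/def2-TZVP//B3LYP-D3(BJ)/def2-SVP in the gas phase, in electronic energy, between the reactant and the product, each at its lowest located minimum.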